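The structures as drawn are these: `Clc1ccc(Oc2cc(Oc3ccc(cc3Cl)Cl)c(Cl)[c:5](c2Cl)[O-:4])c(c1)Cl.C=C[CH2:1][Br:2]>>c1c(ccc(Oc2c(Cl)[c:5]([O:4][CH2:1]C=C)c(c(Oc3ccc(Cl)cc3Cl)c2)Cl)c1Cl)Cl.[Br-:2]`. Here O4 bears the negative charge and sits on the ring carbon C5, and each ring carbon next to C5 carries chlorine. C1 is a methylene carbon bonded to Br2 and to a vinyl group.

The drawing shows a substitution of halide by an aryloxide.

Between the two sides, O4-C1 forms and C1-Br2 breaks. How high is the barrier for this step? Is that one number, or does it depend on the kind of energy and on the zero of the count?

One convention comes with the answer: counting starts at the separate molecules, in gas-phase electronic energy, if nothing else is said. Behind both geometries and energies stands a neural network potential, OrbMol v2. For this saddle point the computation returns a barrier that comes to 5.4 kcal/mol in electronic energy above the separated molecules. The path was traced from a single initial conformer.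

What changes when electronic energy gives way to free energy? In the treatment of low modes after Grimme, the entropy of each vibration lies between that of a harmonic oscillator and that of a free rotor, and the softer the vibration, the closer to the rotor; zero-point energy and enthalpy stay harmonic. Free energy (1 atm, 298 K, low modes after Grimme) in place of electronic energy lifts the barrier from the separate molecules by 14.1 kcal/mol. The saddle point then carries a barrier that comes to 19.5 kcal/mol in free energy above the separate molecules.

From where is the barrier counted? For two partners there are two candidates: the separated molecules, or the pair held together as one minimum. From the two partners' complex the electronic barrier is 11.9 kcal/mol higher than from the separate molecules. The same saddle point carries a barrier that comes to 17.3 kcal/mol in electronic energy above the partners' complex. Beside it stands a barrier that comes to 17.6 kcal/mol in free energy above the two partners' complex. The potential imitates ωB97M-V with def2-TZVPD.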